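`COC(=O)[C:2]1=[CH:3][C@@H:8]2[C:7](=O)[O:9][C@H:10]1[C:1](C(F)F)=[CH:6]2`

C8-C7 and C10-O9 are the bonds to look at in the reaction as drawn: `COC(=O)[C:2]1=[CH:3][C@@H:8]2[C:7](=O)[O:9][C@H:10]1[C:1](C(F)F)=[CH:6]2>>COC(=O)[c:2]1[cH:3][cH:8][cH:6][c:1](C(F)F)[cH:10]1.O=[C:7]=[O:9]`

The step drawn here, read from left to right, is a retro-Diels-Alder loss of carbon dioxide from the bicyclic adduct of a 2-pyrone and an alkyne.

What stands on the left? One bicyclic molecule: a six-membered carbon ring spanned by a two-atom lactone bridge. The bridge runs from C8 through the carbonyl carbon C7 and the ring oxygen O9 to C10. C8 and C10 are the two bridgehead carbons, and each carries one hydrogen.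

What stands on the right? Two separate molecules. One is a benzene ring made of the carbons C2, C3, C8, C6, C1 and C10. The other is carbon dioxide, built from C7, O9 and the carbonyl oxygen of C7.

Which bonds are gone? C8-C7 and C10-O9 break, and the lactone bridge leaves the carbon ring as one molecule.

Which bonds are new? No bond joins two atoms that were apart on the left. O9-C7 rises to a double bond. C8-C3, C8-C6, C2-C10 and C10-C1, drawn single on the left, gain double-bond character in the benzene ring. C3-C2 and C6-C1, drawn double on the left, become bonds of that ring.

What sits at the reacting atoms? The methyl ester group stands on C2 and the difluoromethyl group on C1. C10 lies between these two carbons, so the two groups are meta on the benzene ring.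

The class is one in which one molecule becomes two; the two reaction energies told here are taken between the separate, relaxed molecules of the two sides, as the product side's energy less the reactant side's; the geometries, the harmonic frequencies and the energies all come from one level, B3LYP-D3(BJ)/def2-SVP in the gas phase.

This step has an electronic reaction energy of -47.6 kcal/mol; with zero-point energy it stands at -49.8 kcal/mol: a correction of -2.2 kcal/mol.

Zero-point energy is what vibrations hold even at absolute zero; two molecules made from one have fewer vibrations together than the one had.

Taking every class together, over 8,144 computed steps in which one molecule becomes two, none larger than 24 non-hydrogen atoms, the correction has a median of -3.8 kcal/mol, and four in five lie between -5.0 kcal/mol and -2.4 kcal/mol; without a class to go by, the estimate is the electronic reaction energy less 3.8 kcal/mol, give or take 1.4 kcal/mol.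

In this one class 367 steps are counted: median correction -2.1 kcal/mol, four fifths of them between -2.4 kcal/mol and -1.6 kcal/mol; the step told here stands inside that range.

For a further step of the class: take 2.1 kcal/mol off its electronic reaction energy to obtain the one with zero-point energy; margin 0.5 kcal/mol, as far as that range reaches from the median; it is the correction's spread that the margin measures: how accurate the reaction energy is at this level is another matter.

For this step the count of molecules alone leads to -51.4 kcal/mol, the calculation to -49.8 kcal/mol: a gap of 1.6 kcal/mol, outside the count's margin of 1.4 kcal/mol.

With the class known, -47.6 kcal/mol less 2.1 kcal/mol comes to -49.7 kcal/mol, which leaves 0.1 kcal/mol to the computed -49.8 kcal/mol, inside the class's margin of 0.5 kcal/mol; on this step the class's rule is the closer of the two.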